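Start with the groups on the reacting atoms, and read them off this drawing: `C=[C:9]=[O:7].O=[C:6]=[CH:8]C(F)(F)F>>C=[C:9]1[O:7][C:6](=O)[C@@H:8]1C(F)(F)F`. As drawn, from left to right, this step is a [2+2] cycloaddition of two ketenes to a 4-alkylidene beta-lactone (the diketene type). What does each molecule bring? The left-hand ketene is the plain one: C9 is its central carbon, with a methylene end on one side and O7 on the other. The right-hand ketene has C6 as its central carbon, double-bonded to an unlabelled oxygen, and beside it C8, which carries one hydrogen and the trifluoromethyl group. And the product side? You find one molecule there, the beta-lactone. It has a four-membered ring. Which bonds are new? C8-C9 forms, joining the two ketenes, and C6-O7 forms, closing the ring. What is gone? C8-C6 drops to a single bond, and C9-O7 drops to a single bond; each was a double bond in a ketene. Where does that leave the reacting atoms? C6 is the carbonyl carbon of the lactone, C9 holds the methylene end by a double bond outside the ring, and C8 bears four different groups: its hydrogen, the trifluoromethyl group, C6 and C9. The drawing gives C8 one defined configuration. A reaction energy is the difference between the separate, relaxed molecules of the two sides; electronic energies in the gas phase are used throughout; the geometries come from B3LYP-D3(BJ)/def2-SVP and stay the same at both levels. The reaction energy of this step is -26.4 kcal/mol at B3LYP-D3(BJ)/def2-SVP, -19.1 kcal/mol at B3LYP-D3(BJ)/def2-TZVP, a shift of +7.3 kcal/mol. For this class (134 counted steps), the median shift is +6.4 kcal/mol, with eight of ten between +5.9 kcal/mol and +7.2 kcal/mol; not among those counted, this step lies over that span. For a further step of this class, its reaction energy at B3LYP-D3(BJ)/def2-SVP plus 6.4 kcal/mol stands for the one at B3LYP-D3(BJ)/def2-TZVP; 0.8 kcal/mol is the margin, as far as that span reaches from the median; that margin is on the change of level alone. For this step the rule yields -26.4 kcal/mol plus 6.4 kcal/mol, that is -20.0 kcal/mol; the calculation at B3LYP-D3(BJ)/def2-TZVP has -19.1 kcal/mol; the two values lie 0.9 kcal/mol apart, outside the margin. For steps of this kind the more reliable ωB97M-V/def2-TZVP puts the reaction energy about 7 kcal/mol lower than B3LYP-D3(BJ)/def2-TZVP does, which would make it about -26 kcal/mol for this step.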